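`CO[C:3](=[O:2])[CH-:9][N+:1]#[C:7]c1cc(F)cc(F)c1`

Which of the bonds C7-O2, C3-O2, C7-N1 and C9-C3 are made or broken in `CO[C:3](=[O:2])[CH-:9][N+:1]#[C:7]c1cc(F)cc(F)c1>>CO[c:3]1[o:2][c:7](-c2cc(F)cc(F)c2)[n:1][cH:9]1`, and what are the two molecules on its two sides?

The step drawn here, read from left to right, is a ring closure of a C-acyl nitrile ylide to an oxazole.

One bond forms, C7-O2, and no bond breaks. Three more bonds differ between the two drawings. C3-O2 is the carbonyl double bond of the methyl ester on the left, and it drops to a single bond in the product. C9-C3 is a single bond on the left, and it rises to a double bond in the Kekulé drawing of the ring. C7-N1 is a triple bond on the left and a double bond in that same drawing.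

The reactant, `CO[C:3](=[O:2])[CH-:9][N+:1]#[C:7]c1cc(F)cc(F)c1`, is an open chain whose backbone runs through O2, C3, C9, N1 and C7, with O2 and C7 at its two ends. The new bond joins those ends and closes a five-membered ring. The reactant carries two formal charges, minus on C9 and plus on N1, and is neutral overall. The product, `CO[c:3]1[cH:9][n:1][c:7](-c2cc(F)cc(F)c2)[o:2]1`, is an oxazole with no formal charges. C9 bears one hydrogen on both sides. C7 bears a phenyl ring with fluorine atoms at its two meta positions. C3 bears a methoxy group, which in the oxazole stands on the ring carbon bonded to the ring oxygen O2.

Both reaction energies are differences between the reactant and the product, each at its lowest located minimum, product side less reactant side; throughout this class one molecule becomes another; a single level serves throughout, B3LYP-D3(BJ)/def2-SVP in the gas phase, for geometries and harmonic frequencies too; free energies are for ideal gases at 298.15 K, each species at 1 atm; the entropy term of a correction is minus that temperature times the change of entropy, so a loss of entropy gives it a plus sign. The correction of this step is +4.2 kcal/mol: its reaction energy is -25.1 kcal/mol in electronic energy and -20.9 kcal/mol in free energy. This correction is made of +1.2 kcal/mol in zero-point energy and thermal enthalpy and +3.0 kcal/mol in the entropy term. Class aside, over 17,607 computed steps in which one molecule becomes another, none larger than 26 non-hydrogen atoms, the corrections have +0.1 kcal/mol as their median, and four in five of them lie from -1.6 kcal/mol to +3.1 kcal/mol; so the rule by the count of molecules reads, for a step of no known class: its electronic reaction energy unchanged, with 3.0 kcal/mol as the margin. Taken by itself, this class has 54 counted steps with a median correction of +4.0 kcal/mol, and +2.9 kcal/mol to +4.7 kcal/mol holds four in five; this step's own correction lies inside that range. To estimate the reaction energy in free energy of a further step of this class, add 4.0 kcal/mol to its electronic reaction energy and allow a margin of 1.1 kcal/mol (how far that range reaches from its median: at least four in five of the counted steps stay within that margin); it is the correction's spread that the margin measures: how accurate the reaction energy is at this level is another matter. This step by the count of molecules: -25.1 kcal/mol unchanged, against -20.9 kcal/mol from the calculation, a gap of 4.2 kcal/mol, outside the count's margin of 3.0 kcal/mol. The class's rule, worked likewise: -25.1 kcal/mol plus 4.0 kcal/mol gives -21.1 kcal/mol, and that lies 0.2 kcal/mol from the computed -20.9 kcal/mol, inside the class's margin of 1.1 kcal/mol; here the class's rule comes nearer. On the same geometries the more reliable ωB97M-V/def2-TZVP gives this step an electronic reaction energy of -32.5 kcal/mol.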